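`Fc1ccccc1[C:3]#[N+:5][S-:1].C/[CH:9]=[CH:4]\C=O>>C[C@@H:9]1[S:1][N:5]=[C:3](c2ccccc2F)[C@@H:4]1C=O`

`Clc1ccc([C:3]#[N+:5][S-:1])cc1.C/[CH:9]=[CH:4]\C=O>>C[C@@H:9]1[S:1][N:5]=[C:3](c2ccc(Cl)cc2)[C@@H:4]1C=O`

The pair shown is made of two reactions of a single class: from left to right as drawn, a 1,3-dipolar cycloaddition of a nitrile sulfide to an alkene each time.

Same in both reactions: the alkene, with its double bond C4-C9, a methyl group on C9 and an aldehyde group on C4. Same too is the reacting chain of the nitrile sulfide, S1 bonded to N5 and N5 to C3, with C3-N5 drawn as a triple bond, a formal plus charge on N5 and a formal minus charge on S1.

So the left-hand side of the 2-fluorophenyl member and of the 4-chlorophenyl member is two separate molecules. The right-hand side is one molecule, a five-membered ring of S1, N5, C3, C4 and C9, with no formal charges. The new bonds on the right are C3-C4 and S1-C9: each end of the chain is now joined to one alkene carbon. C4-C9 drops to a single bond. C3-N5 is drawn as a double bond on the right. No pair of atoms bonded on the left comes apart.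

The changed group is the aryl ring on C3. The 2-fluorophenyl member has fluorine on the ring carbon next to the one bonded to C3, three bonds from C3. The 4-chlorophenyl member has chlorine on the ring carbon opposite that one, five bonds from C3. On both sides of each reaction, the ring sits directly on C3, an atom whose bonds change, and the halogen further off.

Reaction energies are ranked with their signs, the more negative being the lower, and not ranked at 1.0 kcal/mol or less apart; gas phase and electronic energy are common to the four reaction energies; a reaction energy is, for both members, the difference between the separate, relaxed molecules of the two sides, left-hand side subtracted from right-hand side; the structures of reactants and products were optimised once, at B3LYP-D3(BJ)/def2-SVP, and both levels use them.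

For the reaction energy at M06-2X/def2-TZVP the calculation returns -42.2 kcal/mol for the 2-fluorophenyl member and -43.3 kcal/mol for the 4-chlorophenyl member; the difference comes to 1.1 kcal/mol, and the lower value belongs to the 4-chlorophenyl member.

At ωB97M-V/def2-TZVP the reaction energy of the 2-fluorophenyl member is -48.2 kcal/mol and that of the 4-chlorophenyl member -49.2 kcal/mol; neither is named as the lower, since 1.0 kcal/mol is too close to call.

The 4-chlorophenyl member's reaction energy less the 2-fluorophenyl member's equals the energy of an exchange on paper, in which the 4-chlorophenyl member's reaction runs forwards and the 2-fluorophenyl member's backwards.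

The shifts from M06-2X/def2-TZVP to ωB97M-V/def2-TZVP are -6.0 kcal/mol (the 2-fluorophenyl member) and -5.9 kcal/mol (the 4-chlorophenyl member): the difference goes from -1.1 kcal/mol to -1.0 kcal/mol, a change of 0.1 kcal/mol.

For 1,131 pairs from 621 reactions of the class, by size, reaction energies shift by 6.0 kcal/mol in the median and differences change by 0.4 kcal/mol; eight in ten differences change by no more than 0.8 kcal/mol; of 890 pairs with a lower member at M06-2X/def2-TZVP, that member is still the lower at ωB97M-V/def2-TZVP in 823, the other one in none, and the call is too close in 67; that count includes this pair.

If the pair is a new one of this class, take the difference as it stands at M06-2X/def2-TZVP and use that value at ωB97M-V/def2-TZVP: eight pairs out of ten stay within 0.8 kcal/mol; the ranking is kept in 823 of 890 ranked pairs; the 0.4 kcal/mol of a difference compares with 6.0 kcal/mol for a reaction energy on its own: at least double; the 0.8 kcal/mol reflects how the differences scatter, not how accurate either level is.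

In this pair the difference changes by 0.1 kcal/mol, within the rule's 0.8 kcal/mol; and a ranking is possible at M06-2X/def2-TZVP (the 4-chlorophenyl member lower) but not at ωB97M-V/def2-TZVP.

How often such an estimate holds was counted on some computed cases of the class; for further cases it may hold less often.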